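Which bonds have to be made and broken in `COC(=O)C[N+:8](=[CH2:4])[O-:5].C[C:3]([N+](=O)[O-])=[CH2:6]>>COC(=O)C[N:8]1[CH2:4][CH2:6][C@@:3](C)([N+](=O)[O-])[O:5]1`?

The step drawn here, read from left to right, is a 1,3-dipolar cycloaddition of a nitrone to an alkene. Two bonds have to be made, C4-C6 and O5-C3. Nothing drawn in the reactants is cut in two: C4-N8 drops to a single bond and C6-C3 drops to a single bond, and each of those atom pairs stays joined in the product. N8 and O5 are joined by a single line on both sides of the arrow.

Now the molecules. The nitrone brings three reacting atoms in a row: C4, N8 and O5. C4 is a methylene end, double-bonded to N8. N8 carries the formal positive charge, and O5, bonded to N8 alone, carries the formal negative charge. The third substituent on N8 is a methylene group that leads to a methyl ester, and this ester arm takes no part in the bond changes. The alkene brings two reacting atoms, C6 and C3. C6 is an unsubstituted methylene end. C3 is the substituted end of the double bond and bears a methyl group and a nitro group. The pairing as drawn joins the methylene end C4 to the methylene end C6, and the oxygen O5 to the substituted carbon C3. At the saddle point the reacting atoms form a ring of five atoms, and the transition state is exo.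

The product holds a new five-membered ring, closed by C4-C6 and O5-C3. N8 and O5 are formally neutral in it, and N8 keeps the ester arm. C3 now bears the methyl group, the nitro group, O5 and C6, and it is drawn with one defined configuration.

Barriers from the complex of the two partners, in electronic energy, in the gas phase, on geometries optimised at B3LYP-D3(BJ)/def2-SVP. A complex of the two molecules lies 8.3 kcal/mol below them at B3LYP-D3(BJ)/def2-SVP, and the saddle point 0.1 kcal/mol below them: counted from the separated molecules the barrier would be negative, so the barriers here count from the complex. The depth of the complex is no sharp number here: in a double-zeta basis close partners borrow each other's basis functions, and that lowers both the complex and the transition state by a few kcal/mol against the separated molecules. 8.2 kcal/mol at B3LYP-D3(BJ)/def2-SVP, 10.6 kcal/mol at B3LYP-D3(BJ)/def2-TZVP: this step's barrier moves by +2.4 kcal/mol between the two. That move has a median of +2.5 kcal/mol in its class (386 steps computed alike) and runs from +1.7 kcal/mol to +3.1 kcal/mol in eight of ten: this step lies inside that span. What to allow for on a next step of this class computed alike: 0.8 kcal/mol around the barrier at B3LYP-D3(BJ)/def2-SVP with the class's median added, as in eight of ten or more of these steps. For this step the sum is 10.7 kcal/mol and the barrier at B3LYP-D3(BJ)/def2-TZVP 10.6 kcal/mol: 0.1 kcal/mol apart, within the allowance; with nothing added the two barriers lie 2.4 kcal/mol apart; this step is one of the 386 steps counted.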